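The path starts from the two partners on the left of this reaction: `CCC[C:1]#[N+:6][S-:7].C[CH:9]=[CH2:2]>>CCC[C:1]1=[N:6][S:7][C@@H:9](C)[CH2:2]1`. In `CCC[C:1]#[N+:6][S-:7]`, C1 carries a propyl chain and is joined to N6 by a triple bond; N6 bears a formal positive charge and is bonded to S7, which bears a formal negative charge. The other partner, `[CH2:2]=[CH:9]C`, is an alkene of three carbons: C9 carries a methyl group and one hydrogen, and is joined by a double bond to C2, a methylene end. On the left, neither C1 nor S7 is bonded to any atom of the alkene.

The right-hand side, `CCC[C:1]1=[N:6][S:7][C@@H:9](C)[CH2:2]1`, holds one five-membered ring. Going round it, one meets C1, N6, S7, C9 and C2. The propyl chain stands on C1 and the methyl group on C9, which is drawn as a stereocentre. N6 and S7 bear no formal charge on that side. Two bonds form, C1-C2 and S7-C9. C2-C9 drops to a single bond. C1-N6, drawn triple on the left, is drawn double on the right. The methyl-bearing carbon C9 is thus bonded to S7, and the methylene carbon C2 to C1.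

The step drawn here, read from left to right, is a 1,3-dipolar cycloaddition of a nitrile sulfide to an alkene.

Two things now need the calculation: the distances across the two new bonds, and the energy along the way. The level is B3LYP-D3(BJ)/def2-SVP in the gas phase and the energies are given in electronic energy, unless something else is named; a barrier is counted from the complex of the two partners. The bond orders are of Wiberg's kind, in the IAO basis.

How far apart are C1 and C2, and S7 and C9, on the climb from the complex? 24% into the stretch of the path in which the bonds change, the electronic energy at B3LYP-D3(BJ)/def2-SVP in the gas phase stands at 10.9 kcal/mol above the complex of the two partners; C1-C2 is 2.36 Å long (bond order 0.17), S7-C9 is 2.91 Å long (0.15).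

Where does the transition state lie? The transition state lies at 34% of the stretch of the path in which the bonds change. Judged by how far the bond changes have come, the transition state is early.

How high does the saddle point stand? It carries a barrier of 11.8 kcal/mol in electronic energy above the complex of the two partners at B3LYP-D3(BJ)/def2-SVP in the gas phase. The same saddle point carries a barrier of 15.3 kcal/mol in electronic energy above the complex of the two partners at ωB97M-V/def2-TZVP//B3LYP-D3(BJ)/def2-SVP in the gas phase. The path has a single stage.

On the product side of the saddle point, the atoms to watch are again C1, C2, S7 and C9. 99% into the stretch of the path in which the bonds change, the electronic energy at B3LYP-D3(BJ)/def2-SVP in the gas phase stands at 28.2 kcal/mol below the complex of the two partners; C1-C2 is 1.54 Å long (bond order 0.97), S7-C9 is 2.13 Å long (0.86). The point at 99% of that stretch is not the path's end: its energy stands 9.0 kcal/mol above the minimum at the product end of the path. The step has a reaction energy in electronic energy between the minima at the two ends of the path at B3LYP-D3(BJ)/def2-SVP in the gas phase that comes to -37.2 kcal/mol. With the geometries unchanged, a better level, ωB97M-V/def2-TZVP, gives this step a reaction energy of -44.9 kcal/mol.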